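Problem. The reactant `Cc1ccc[nH]1` gives up two hydrogen atoms as a hydrogen molecule: `[nH:1]1[cH:4][cH:8][cH:9][c:6]1[CH3:7]>>[CH:8]1=[CH:9][C:6](=[CH2:7])[N:1]=[CH:4]1.[H][H]`. How high is the barrier above the reactant, and what is the reaction energy?

The data set of Grambow, Pattanaik and Green reports no path followed down from this saddle point; it checked that the motion of the imaginary mode fits the bonds that change. The saddle point and the energies at B97-D3/def2-mSVP are the set's: electronic energies in the gas phase, each side as the set optimised it, the molecules of a side together as one complex. Ours, at B3LYP-D3(BJ)/def2-SVP on the set's geometries, are the bond orders (Wiberg, IAO basis), the IAO charges and any energy named at that level.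

Solution. Begin with the drawn structures. H1 sits on the ring nitrogen N1, and H7 is one of the hydrogens of the methyl carbon C7, which hangs on the ring carbon C6 next to N1. N1-H1 breaks, C7-H7 breaks, and H7-H1 forms. In the product C7-C6 rises to a double bond outside the ring, and the double bonds inside the ring are redrawn, with one of them between C4 and N1. The reacting atoms H1, N1, C6, C7 and H7 form a ring of five atoms at the transition state.

What would one expect from the structures alone? The forecaster reasoned that two strong bonds have to be paid for and that the ring gives up its special stabilisation. It thought that the new conjugation would give back only part of this cost. The forecaster expected some help from the nitrogen lone pair. The forecaster judged the methyl hydrogen to be the harder one to remove, so it expected a strongly stretched bond from carbon to that hydrogen. The contact between the two hydrogens should by contrast be short at the saddle point.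

Now the geometry of the saddle point. The optimised structure has lengths of 0.92 Å for H7-H1 and 1.72 Å for C7-H7 and 1.48 Å for N1-H1 at the transition state. For the new bond, the forecast of 0.95 Å for H7-H1 is 0.03 Å longer than the calculated value and counts as a hit. On the methyl side: the forecast of 1.52 Å for C7-H7 is 0.20 Å shorter than the calculated value. How far have the two breaking bonds come in bond order? The bond order of C7-H7 at the transition state, 0.35, and that of N1-H1, 0.35, are about the same.

Next the energies. The calculation finds a barrier above the reactant that comes to 85.7 kcal/mol. The blind forecast of 82.0 kcal/mol for the barrier lies 3.7 kcal/mol under the calculated value. The two sides of the equation are set apart by a 41.6 kcal/mol reaction energy. For the back reaction this leaves a reverse barrier of 44.1 kcal/mol above the products' complex.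

Answer: a barrier of 85.7 kcal/mol above the reactant at B97-D3/def2-mSVP; a reaction energy of 41.6 kcal/mol at B97-D3/def2-mSVP.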